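How high is the barrier of this ring opening, and how much does that number depend on the kind of calculation?

Good question, so let us take it slowly and begin with the drawing, `C[C@H:7]1[S:6][CH:8]=[C:4]1Br>>C/[CH:7]=[C:4](\Br)[CH:8]=[S:6]`: C7 is a stereocentre bearing a methyl group and a hydrogen, C4 bears the bromine, C8 bears a hydrogen, and S6 has only its two ring bonds. The step drawn here, read from left to right, is a four-electron ring opening of a 2H-thiete. The reactant is a four-membered ring of S6, C7, C4 and C8, with its one drawn double bond between C8 and C4. In the step, S6-C7 breaks and the ring opens. S6-C8 rises to a double bond, C4-C7 rises to a double bond, and C8-C4 drops to a single bond. The product is an open-chain thioaldehyde: S6 now bears only C8, and C7 is now an alkene carbon.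

Gas phase, electronic energies, barriers from the reactant at its lowest located minimum; the geometries come from B3LYP-D3(BJ)/def2-SVP. Between B3LYP-D3(BJ)/def2-SVP and ωB97M-V/def2-TZVP this step's barrier moves by +6.2 kcal/mol: from 21.7 kcal/mol to 27.9 kcal/mol. The moves of 106 steps computed alike in its class have the median +6.3 kcal/mol; eight of ten are found in the span from +5.5 kcal/mol to +7.8 kcal/mol: this step lies inside that span. The barrier at ωB97M-V/def2-TZVP of a next step computed alike is estimated by its barrier at B3LYP-D3(BJ)/def2-SVP with the class's median added, give or take 1.5 kcal/mol: no fewer than eight of ten counted steps lay within the allowance. Left as they are, this step's two barriers are 6.2 kcal/mol apart; the sum with the median, 28.0 kcal/mol, is 0.1 kcal/mol off, within the allowance. This step belongs to the 106 steps counted.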